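I start from the step as drawn: `[H]/[C-:2]=[NH+:3]/C(N)N(C)C[CH3:6]>>CN1C[CH2:6][CH2:2][NH:3]C1N`.

The forecaster thought that C2 would act as a singlet aminocarbene. It reasoned that N3 would feed the empty orbital on that carbon. I check the drawing before going on. C2 carries a formal negative charge and one hydrogen. N3 carries a formal positive charge and is double bonded to C2. The tertiary nitrogen holds a methyl group and an ethyl group. C6 is the end carbon of that ethyl group. H6 sits on C6 at the start and on C2 at the end. C2-C6 forms. C2-H6 forms. C6-H6 breaks. C2-N3 drops to a single bond. The product holds a six-membered ring.

Now the forecaster's route to a barrier. It argued that a carbene of this kind would be nucleophilic. The forecaster reasoned that such a carbene would insert poorly into an unactivated carbon-hydrogen bond. It thought the insertion would need the empty orbital to accept electrons from the breaking bond. The forecaster judged that the tether would be long enough to add little to the cost. It reasoned that the nearby nitrogen should do nothing noticeable for the methyl hydrogens. The forecaster concluded that this reluctance would set the barrier, even from a high-energy reactant.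

The forecaster then turned to the shape of the saddle point. It assumed that the hydrogen would travel well ahead of the new carbon-carbon bond. From the structures one would expect the breaking bond to be stretched and the new carbon-carbon bond to be long. The forecaster concluded that the hydrogen transfer would be partly done and the carbon-carbon bond only beginning, and that the saddle point would be central.

That is the whole forecast. Now I go to the calculation, and I take the energy as my opening question. Energies are given in electronic energy at ωB97M-V/def2-TZVP//B3LYP-D3(BJ)/def2-SVP in the gas phase, unless something else is named, and a barrier is counted from the minimum at the reactant end of the path. For this step the calculation gives a barrier in electronic energy above the minimum at the reactant end of the path at ωB97M-V/def2-TZVP//B3LYP-D3(BJ)/def2-SVP in the gas phase that comes to 37.4 kcal/mol. The blind forecast of 33.0 kcal/mol for the barrier in electronic energy above the minimum at the reactant end of the path at ωB97M-V/def2-TZVP//B3LYP-D3(BJ)/def2-SVP in the gas phase lies 4.4 kcal/mol under the calculated value. Next comes a reaction energy in electronic energy between the minima at the two ends of the path at ωB97M-V/def2-TZVP//B3LYP-D3(BJ)/def2-SVP in the gas phase that comes to -47.5 kcal/mol. The path runs in one stage.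

I move on to distances, one bond at a time. The breaking bond is my starting point. The computed path has C6-H6 at 1.10 Å at the reactant end of the path and C6-H6 at 1.48 Å at the transition state. The forecast of 1.32 Å for C6-H6 is 0.16 Å shorter than the calculated value.

The hydrogen's new partner is the next thing to look at. Here I find C2-H6 at 1.19 Å and C2-H6 at 1.10 Å at the product end of the path.

That leaves the bond that closes the ring. The optimised structures have C2-C6 at 1.53 Å and C2-C6 at 2.29 Å at the transition state. The forecast of 2.25 Å for C2-C6 is 0.04 Å shorter than the calculated value and counts as a hit.

Distances alone leave me short of a measure of progress, so I need one. The charges are IAO charges and the bond orders are of Wiberg's kind, in the IAO basis, at B3LYP-D3(BJ)/def2-SVP. I look at the atoms briefly. The carbene carbon of the drawing has -0.34 e on C2 at the reactant end of the path and -0.26 e on C2 at the transition state. The migrating hydrogen has 0.13 e on H6 at the reactant end of the path and 0.18 e on H6 at the transition state.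

Now the bonds themselves. The three that form or break stand at C2-H6 with a bond order of 0.66, C2-C6 with a bond order of 0.53 and C6-H6 with a bond order of 0.28. Beside them stands C2-N3 with a bond order of 1.33.

How far has each one come? C2-H6 has made 70% of its change in bond order. C2-C6 has made 53% of its change in bond order. C6-H6 has made 71% of its change in bond order. C6-H6 is further along than C2-C6 at the transition state. Comparing the two bonds to C2, at the transition state, C2-H6 is further along than C2-C6. On average the three forming and breaking bonds stand at 65% of their change in bond order at the transition state. The blind forecast that the transition state would be central does not hold: the saddle point is late.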